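`FC(F)(F)[C:3](=[CH2:4])[CH-:5][N+:6]#[C:2]c1ccccc1`

The bond to be made is C2-C4, and no bond is drawn as broken outright: `FC(F)(F)[C:3](=[CH2:4])[CH-:5][N+:6]#[C:2]c1ccccc1>>FC(F)(F)[C:3]1=[CH:5][N:6]=[C:2](c2ccccc2)[CH2:4]1`. As drawn, from left to right, this step is a 1,5-electrocyclisation of a C-vinyl nitrile ylide.

Read the left side atom by atom. C2 carries the phenyl ring and is triply bonded to N6, which bears a formal positive charge. N6 is joined to C5, which bears one hydrogen and a formal negative charge. C5 is joined to C3. C3 carries the trifluoromethyl group and is double-bonded to C4, a methylene end. So the chain runs C2, N6, C5, C3, C4, and its two ends are the atoms of the new bond.

On the right side the formal charges are gone. C4 is a methylene joined to C2 and C3, and C5 stands between C3 and N6 with its one hydrogen. C5-C3 rises to a double bond. C3-C4 drops to a single bond. C2-N6 is drawn double there, down from triple. C5-N6 is drawn single on both sides. The product is a five-membered ring with one nitrogen, and it keeps the phenyl ring and the trifluoromethyl group.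

What the drawing leaves open is the height of the climb and the place of the transition state. Now the energies and the bonds along the path. Unless something else is named, barriers are counted from the minimum at the reactant end of the path and given in electronic energy, in the gas phase, at B3LYP-D3(BJ)/def2-SVP. By bond order is meant the Wiberg bond order in the IAO basis, by charge the IAO charge.

The atoms to watch are C2 and C4, the two ends of the chain. 3% of the way along the stretch of the path in which the bonds change, the electronic energy at B3LYP-D3(BJ)/def2-SVP in the gas phase lies 8.8 kcal/mol above the minimum at the reactant end of the path; C2-C4 measures 2.77 Å (bond order 0.15).

How high is the climb on the way to the ring? The calculation puts it at a barrier of 11.6 kcal/mol above the minimum at the reactant end of the path, in electronic energy at B3LYP-D3(BJ)/def2-SVP in the gas phase. Beside that stands a barrier of 9.5 kcal/mol above the minimum at the reactant end of the path, in electronic energy at ωB97M-V/def2-TZVP//B3LYP-D3(BJ)/def2-SVP in the gas phase.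

Where on the way does the transition state lie? The transition state comes at 32% of the stretch of the path in which the bonds change. And what do C2 and C4 look like at that point? 32% of the way along the stretch of the path in which the bonds change, the electronic energy at B3LYP-D3(BJ)/def2-SVP in the gas phase lies 11.6 kcal/mol above the minimum at the reactant end of the path; C2-C4 measures 2.45 Å (bond order 0.33). How far has the bond change come there? Judged by how far the bond change has come at the transition state, 25% (under 40% early, over 60% late), the transition state is early; the per cent of the stretch says where it lies on the way, which is another measure. Where does C2-C4 reach the middle of its change? C2-C4 has made half of its change by 50% of the stretch of the path in which the bonds change.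

Look again at C2-C4, the new bond. 99% of the way along the stretch of the path in which the bonds change, the electronic energy at B3LYP-D3(BJ)/def2-SVP in the gas phase lies 27.4 kcal/mol below the minimum at the reactant end of the path; C2-C4 measures 1.65 Å (bond order 0.96). The path goes on beyond the point at 99% of that stretch: the energy there is still 16.7 kcal/mol above the minimum at the product end of the path. The step has a reaction energy of -44.1 kcal/mol between the minima at the two ends of the path, in electronic energy at B3LYP-D3(BJ)/def2-SVP in the gas phase. With the geometries unchanged, a better level, ωB97M-V/def2-TZVP, gives this step a reaction energy of -52.0 kcal/mol.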